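We begin with the groups next to the metal, and we put the whole step on the board: `[CoH:3]<-1(<-[C-]#[O+])(<-[CH:1](Cn2c(n(nn2)-c2ccc(cc2)Cl)=O)=[CH2:4]1)(<-[C-]#[O+])<-[P:5](c1ccccc1)(c1ccccc1)c1ccccc1>>[Co:3](<-[C-]#[O+])([CH2:4][CH2:1]Cn1c(=O)n(nn1)-c1ccc(Cl)cc1)(<-[P:5](c1ccccc1)(c1ccccc1)c1ccccc1)<-[C-]#[O+]`

The ligands on Co3 at the start include triphenylphosphine and two carbon monoxide ligands. Alongside them Co3 holds H3 and the alkene C1-C4, and C1 carries a methylene leading to a tetrazolone ring with a chlorophenyl group at its end. Arrows mark atoms through which ligands lend electrons to the metal, and neighbouring carbons with arrows are held side-on as one unit. What happens here is a hydride shift from cobalt to the inner carbon of a bound alkene. C1-H3 forms, and Co3-H3 and Co3-C1 pass into an agostic contact. The neural network potential OrbMol v2 produced both energies and geometries; OrbMol v2 imitates ωB97M-V/def2-TZVPD, and a small network taught at this level on similar steps corrected both geometries and energies. The complex was computed as a singlet at all three points. The alkene starts lined up with the bond from Co3 to H3. At the start P5 stands beside H3 on Co3, and at the end it still stands beside H3. At the end H3 and C1 are held by Co3 in an agostic contact, which the drawing does not show.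

The forecaster saw the drawing, the kind of step, the method and a note on the starting form, but no number. The forecaster reasoned that hydride migration onto a side-on alkene runs easily on a late, electron-rich metal, with a weak cobalt-hydrogen bond already in line with the alkene, and it expected a low barrier from the little reorganisation involved. It judged that the triphenylphosphine, a stronger donor than carbon monoxide, made H3 more hydridic yet raised the barrier a little by strengthening back-donation into the alkene at the start, while its bulk beside H3 helped as insertion opened space. It reasoned that C1, the more substituted alkene carbon, took the hydrogen under slight hindrance, with cobalt staying on the unhindered C4. It expected an agostic carbon-hydrogen contact, or the ring oxygen or a nitrogen, to reach the open site of the product. It judged the step moderately downhill, with new carbon-hydrogen and cobalt-carbon bonds replacing a cobalt-hydrogen bond and the alkene hold. It placed the saddle fairly early to intermediate, with the cobalt-hydrogen bond stretched only modestly and C1-H3 still long.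

Now we write up what the calculation found, starting with the lengths. C1-H3 runs from 1.64 Å at the saddle to 1.17 Å in the product form. At the transition state Co3-H3 stands at 1.50 Å; it is 1.47 Å in the reactant form and 1.74 Å in the product form. Co3-C1 passes from 2.18 Å through 2.11 Å in the transition structure to 2.21 Å. In the reactant form C1-C4 is 1.37 Å, at the transition state 1.40 Å, in the product form 1.50 Å. At the transition state Co3-C4 is 2.07 Å, in the product form 1.96 Å. Co3-P5 is 2.18 Å in the reactant form, 2.21 Å at the saddle point and 2.24 Å in the product form. The angle C4-Co3-H3 is 89° at the transition state, and at the transition state the angle Co3-H3-C1 comes to 85°. On C1-H3 at the saddle the forecaster named 1.70 Å, which is 0.06 Å too long. For Co3-H3 at the transition state the guess stood at 1.53 Å, 0.03 Å too long.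

Then we turn to the energy profile. Counting starts at the starting minimum, with gas-phase electronic energy. We climb to a saddle point 2.6 kcal/mol above the start. A single starting conformer lies behind the barrier. One arrangement of the ligands was computed. The guess for the barrier, 7.0 kcal/mol, was 4.4 kcal/mol too high. The product form then faces a return barrier of 7.7 kcal/mol. In one direction, forward or back, the barrier is near the method's error. Zero-point energy is not part of the electronic energies, and a hydrogen moves in this step. Counted from the start, the final form is 5.1 kcal/mol lower. The guess of -9.0 kcal/mol for end minus start turned out 3.9 kcal/mol too low. No other reactive group of the molecule was tested. Just this step of the cycle was computed. The calculation did not choose which carbon ends on cobalt; the drawing set it.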